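I start with the drawing: `Br[C:4]([CH:9]=[CH2:8])=[CH2:2].N#Cc1ccc(C[CH:6]=[O:1])cc1>>N#Cc1ccc(C[C@H:6]2[CH2:2][C:4](Br)=[CH:9][CH2:8][O:1]2)cc1`. On the left stands `Br[C:4]([CH:9]=[CH2:8])=[CH2:2]`. Bromine sits on C4. C4 is double-bonded to the methylene end C2 and single-bonded to C9. C9 is double-bonded to the other methylene end, C8. The second partner is `N#Cc1ccc(C[CH:6]=[O:1])cc1`. Its aldehyde group is C6 and O1. C6 holds a hydrogen and a methylene link to a benzene ring. A cyano group sits on that ring opposite the link.

Now the fork. I need two new bonds, one to C6 and one to O1. Only C2 and C8 can supply them. I take the first choice: C2-C6 forms and C8-O1 forms. That gives `N#Cc1ccc(C[C@H:6]2[CH2:2][C:4](Br)=[CH:9][CH2:8][O:1]2)cc1`, and this choice goes by the name meta. I take the second choice: C8-C6 forms and C2-O1 forms. That gives `N#Cc1ccc(C[C@H:6]2[CH2:8][CH:9]=[C:4](Br)[CH2:2][O:1]2)cc1`, and this choice goes by the name para. Each product ring holds six atoms: C6, O1 and the four diene carbons. Each choice comes in an exo and an endo form, with the same bonds. I count four paths: exo meta, endo meta, exo para, endo para.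

One convention for all that comes: by bond order is meant the Wiberg bond order in the IAO basis, by charge the IAO charge, at B3LYP-D3(BJ)/def2-SVP.

On every path C4-C9 rises to a double bond. C2-C4, C8-C9 and C6-O1 each drop to a single bond.

The forecaster reasoned that polarity would decide which end goes where. The forecaster expected that the bond from carbon to the electrophilic C6 would run well ahead of the carbon-oxygen bond. It reasoned that the most nucleophilic diene end should reach for C6. The forecaster thought that bromine on C4 would donate lone-pair density toward C2. The forecaster expected that the meta pair would have the lower barriers. The forecaster argued that the para pair would join the electron-poor end C8 to C6 and bring O1 near the bromine. The forecaster pictured the arene of the benzyl arm folding back over the diene in the endo form. It reasoned that endo should lie slightly below exo within each pair. The forecaster expected that the split between the pairs would exceed the split inside a pair.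

Here the level is ωB97M-V/def2-TZVP//B3LYP-D3(BJ)/def2-SVP in the gas phase, energies are told in electronic energy and a barrier is measured from the separated molecules, save where something else is named. On the four barriers in the calculation, the blind forecast that the barriers would rise in the order the endo meta path, the exo meta path, the endo para path and the exo para path holds as far as the calculation tells them apart: in rising order of the barrier in electronic energy above the separated molecules at ωB97M-V/def2-TZVP//B3LYP-D3(BJ)/def2-SVP in the gas phase: the exo meta path, 23.1 kcal/mol, and the endo para path, 24.0 kcal/mol, and the endo meta path, 24.1 kcal/mol, about the same; the exo para path, 25.5 kcal/mol.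

I take the exo meta path and the endo para path next. The barrier in electronic energy above the separated molecules at ωB97M-V/def2-TZVP//B3LYP-D3(BJ)/def2-SVP in the gas phase of the exo meta path and that of the endo para path lie 0.9 kcal/mol apart, which counts as about the same. The exo meta path and the endo para path lie too close to name a winner.

I set the exo meta path beside its two other rivals. The barrier in electronic energy above the separated molecules at ωB97M-V/def2-TZVP//B3LYP-D3(BJ)/def2-SVP in the gas phase of the exo meta path and that of the endo meta path lie 1.0 kcal/mol apart, which counts as about the same. The barrier in electronic energy above the separated molecules at ωB97M-V/def2-TZVP//B3LYP-D3(BJ)/def2-SVP in the gas phase of the exo meta path lies 2.4 kcal/mol below that of the exo para path. Across the series I note a range of 2.4 kcal/mol between the lowest and the highest value of the barrier in electronic energy above the separated molecules at ωB97M-V/def2-TZVP//B3LYP-D3(BJ)/def2-SVP in the gas phase in the series.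

Now I follow each path to its saddle point. On each one the reacting atoms form a ring of six atoms. The transition state is central in all four paths.

I begin with the meta pair. C2-C6 has covered 50% of the way to its product bond order at the transition state of the endo meta path, and C8-O1 has covered 33% of the way to its product bond order. At the transition state of the endo meta path, C8-O1 is less advanced than C2-C6. The exo meta path comes next: C2-C6 has covered 49% of the way to its product bond order at the transition state of the exo meta path, and C8-O1 has covered 33% of the way to its product bond order. C2-C6 is further along than C8-O1 at the transition state of the exo meta path.

On to the para pair. C8-C6 has covered 47% of the way to its product bond order at the transition state of the exo para path, and C2-O1 has covered 37% of the way to its product bond order. Then the endo para path: C8-C6 has covered 48% of the way to its product bond order at the transition state of the endo para path, and C2-O1 has covered 36% of the way to its product bond order.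

I check the two diene ends at each saddle point. The exo meta path has C2 with a charge of -0.30 e at the transition state of the exo meta path and C8 with a charge of -0.12 e. The endo meta path has C2 with a charge of -0.30 e at the transition state of the endo meta path and C8 with a charge of -0.13 e. The exo para path has C8 with a charge of -0.29 e at the transition state of the exo para path and C2 with a charge of -0.13 e. The endo para path has C8 with a charge of -0.29 e at the transition state of the endo para path and C2 with a charge of -0.13 e.

I also want the barriers from the functional behind the geometries. The endo meta path has a barrier on the endo meta path of 16.9 kcal/mol in electronic energy above the separated molecules at B3LYP-D3(BJ)/def2-SVP in the gas phase. The exo meta path has a barrier on the exo meta path of 17.0 kcal/mol in electronic energy above the separated molecules at B3LYP-D3(BJ)/def2-SVP in the gas phase. The endo para path has a barrier on the endo para path of 17.0 kcal/mol in electronic energy above the separated molecules at B3LYP-D3(BJ)/def2-SVP in the gas phase. The exo para path has a barrier on the exo para path of 19.4 kcal/mol in electronic energy above the separated molecules at B3LYP-D3(BJ)/def2-SVP in the gas phase.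

That leaves the products. In rising order of the reaction energy in electronic energy between the separate, relaxed molecules of the two sides at ωB97M-V/def2-TZVP//B3LYP-D3(BJ)/def2-SVP in the gas phase: the endo meta path, -30.5 kcal/mol, and the endo para path, -30.4 kcal/mol, and the exo meta path, -30.4 kcal/mol, and the exo para path, -30.1 kcal/mol, about the same.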